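How high is the barrier for this step, and how near can a forecast from the structures alone come?

Let us go through it slowly. The forecaster could see the structures and the bonds that change, but it could see no number of the calculation. Here is what it had in front of it: `n1(C)c2C(=O)C=C(OC)C(=O)c2c(c1C)[CH:8]=[O:2].C1C[C:4]([N:7]2[C@H]([C:3]([OH:11])=O)CCC2)=[CH:10]CC1>>C1(OC)C(=O)c2c([C@H:8]([OH:2])[C@@H:10]3CCCC/[C:4]3=[N+:7]3\[C@H]([C:3](=O)[O-:11])CCC3)c(C)n(c2C(C=1)=O)C`

What happens here is an addition of a proline enamine to an aldehyde.

Read the drawing with me. In the substrate, C8 carries O2 as an aldehyde group. In the cyclohexanone proline enamine, C10 is double-bonded to C4 in a six-membered ring, N7 is attached to C4, and O11 bears H11 in the acid group. Between the two sides, C8-C10 forms, O2-H11 forms and H11-O11 breaks. C4-C10 becomes single, N7-C4 becomes double, and C8-O2 becomes a single bond. In the product, N7 bears a positive charge and O11 a negative one.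

Now the forecaster's reasoning. The forecaster pictured one compact cyclic arrangement, with C10 attacking C8 and the acid giving H11 to O2. The forecaster reasoned that charge separation would be poorly supported in the gas phase, and that this would cost a climb once the two molecules had come together. It argued that the two molecules should attract each other strongly through the acid and the aldehyde and through the quinone and the cyclohexene ring. It concluded that this attraction would persist at the saddle point and would offset that climb.

The forecaster thought that the charged product would not be very stable in the gas phase, and it expected a fairly late transition state. It expected C8-C10 to be advanced there but unfinished. The forecaster reasoned that H11 would have to neutralise the developing alkoxide. It expected H11-O11 to be noticeably stretched at the transition state, and it expected H11 to remain partly on O11.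

Now we can open the calculation.

Behind coordinates and energies stands a neural network potential, OrbMol v2.

Barriers start from the isolated molecules, in gas-phase electronic energy.

So, how high is the step? The computation finds a barrier of 2.3 kcal/mol. The blind forecast of 3.0 kcal/mol for the barrier turned out 0.7 kcal/mol too high. For the step as a whole there is a reaction energy of -12.0 kcal/mol, between the separated, relaxed molecules of the two sides. The path was traced from one starting conformer.

Next come the bonds themselves, and the bond orders are Wiberg values, computed with GFN2-xTB. Take the new carbon-carbon bond, which carries a bond order of 0.45 for C8-C10 at the transition state. The same structure has C8-C10 of length 1.97 Å in the transition state. The guess of 1.95 Å for C8-C10 was 0.02 Å too short. In the product this bond stands at a C8-C10 distance of 1.58 Å at the path's end.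

Look next at C4, where the transition state has a bond order of 1.30 for C4-C10 at the transition state and a bond order of 1.39 for N7-C4. The aldehyde and acid groups show a bond order of 1.37 for C8-O2 and a bond order of 1.27 for O11-C3.

That leaves H11. O2-H11 in the transition state, 1.40 Å, is longer than H11-O11, 1.07 Å. The bond to O2 carries a bond order of 0.23 for O2-H11 at the transition state, and in the product it has O2-H11 at 0.99 Å at the end of the path. At the transition state, the bond to O11 carries a bond order of 0.61 for H11-O11 at the saddle. The reactant has H11-O11 of length 0.98 Å at the path's reactant end, and the transition state has an H11-O11 length of 1.07 Å in the transition structure. The forecast of 1.15 Å for H11-O11 came out 0.08 Å too long. The potential was built to copy ωB97M-V with def2-TZVPD. The energy of the saddle point was lowered by three tenths of a kcal/mol, a correction fitted to DFT on like steps. Zero-point energy is missing from the electronic energies, and a hydrogen moves in this step.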